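In `CCC(=O)/[CH:11]=[CH:3]/[CH:7]=[CH:2]\[CH:1]=[CH:9]/[CH:5]=[CH2:6]>>CCC(=O)[C@H:11]1[CH2:6]\[CH:5]=[CH:9]/[CH:1]=[CH:2]\[CH:7]=[CH:3]/1`, the carbonyl group of a propanoyl unit sits on C11, at one end of a chain of eight carbons, and the other end, C6, is a methylene that carries no substituent. C3, the neighbour of C11, bears only hydrogen, and so does C5, the neighbour of C6. C6-C11 forms. As drawn on the product side, C5-C9, C1-C2 and C7-C3 rise to double bonds, while C6-C5, C9-C1, C2-C7 and C3-C11 drop to single bonds. The product is a ring of eight carbons, and the propanoyl unit stands on one of them as a substituent. As drawn, from left to right, this step is an 8 pi electrocyclic ring closure of an octatetraene. The barrier is counted from the lowest conformer of the tetraene; the reactant end of the computed path is a coiled form of the chain that lies above that conformer, so a height counted from that end is smaller and is not the barrier of the reaction.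

The saddle point and the minima on both sides were optimised at B3LYP-D3(BJ)/def2-SVP, and every other level in this discussion is a single point on those geometries. At the saddle point the carbonyl group on C11 is s-cis, with its oxygen on the same side of its bond to C11 as the double bond C3-C11. Two questions are open. How high is the barrier at the level of the geometry? And how far does that number differ at each of the other levels, for the barrier and for the reaction energy?

The setting, unless another is named: electronic energy, B3LYP-D3(BJ)/def2-SVP, the gas phase, with a barrier measured from the reactant at its lowest located minimum. Beginning with the level of the geometry itself, the calculation gives a barrier that comes to 11.8 kcal/mol above the reactant at its lowest located minimum, in electronic energy at B3LYP-D3(BJ)/def2-SVP in the gas phase. For the step as a whole, the computed figure is a reaction energy that comes to -5.4 kcal/mol between the reactant and the product, each at its lowest located minimum, in electronic energy at B3LYP-D3(BJ)/def2-SVP in the gas phase.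

The next single point exchanges the basis set alone. Here the barrier stands as a barrier that comes to 13.1 kcal/mol above the reactant at its lowest located minimum, in electronic energy at B3LYP-D3(BJ)/def2-TZVP//B3LYP-D3(BJ)/def2-SVP in the gas phase. Across the whole step there is a reaction energy that comes to -2.6 kcal/mol between the reactant and the product, each at its lowest located minimum, in electronic energy at B3LYP-D3(BJ)/def2-TZVP//B3LYP-D3(BJ)/def2-SVP in the gas phase. With B3LYP-D3(BJ)/def2-SVP as the reference, B3LYP-D3(BJ)/def2-TZVP//B3LYP-D3(BJ)/def2-SVP gives a barrier, counted from the reactant at its lowest located minimum, that is 1.3 kcal/mol higher, in electronic energy in the gas phase.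

Another functional then takes over on that same basis set. This single point yields a barrier that comes to 15.2 kcal/mol above the reactant at its lowest located minimum, in electronic energy at M06-2X/def2-TZVP//B3LYP-D3(BJ)/def2-SVP in the gas phase. Between the two ends of the step it has a reaction energy that comes to -8.9 kcal/mol between the reactant and the product, each at its lowest located minimum, in electronic energy at M06-2X/def2-TZVP//B3LYP-D3(BJ)/def2-SVP in the gas phase. With B3LYP-D3(BJ)/def2-SVP as the reference, M06-2X/def2-TZVP//B3LYP-D3(BJ)/def2-SVP gives a barrier, counted from the reactant at its lowest located minimum, that is 3.4 kcal/mol higher, in electronic energy in the gas phase.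

The remaining single point pairs a third functional with the basis set of the geometry. Its result is a barrier that comes to 11.0 kcal/mol above the reactant at its lowest located minimum, in electronic energy at PBE0-D3(BJ)/def2-SVP//B3LYP-D3(BJ)/def2-SVP in the gas phase. For the step as a whole, this calculation arrives at a reaction energy that comes to -11.1 kcal/mol between the reactant and the product, each at its lowest located minimum, in electronic energy at PBE0-D3(BJ)/def2-SVP//B3LYP-D3(BJ)/def2-SVP in the gas phase. With B3LYP-D3(BJ)/def2-SVP as the reference, PBE0-D3(BJ)/def2-SVP//B3LYP-D3(BJ)/def2-SVP moves the barrier, counted from the reactant at its lowest located minimum, by no more than 0.8 kcal/mol, in electronic energy in the gas phase: the two values count as about the same.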